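For the step `[CH3:8][OH:7].CC(C)[N:3]=[CH2:6]>>[CH2:8]=[O:7].CC(C)[NH:3][CH3:6]`, state which bonds change, where the transition state lies and how high the barrier is.

C8 is the methyl carbon of the alcohol: it bears the hydroxyl oxygen O7, and O7 bears H7. H8 is one of the three hydrogens on C8. C6 is the methylene end of the imine, doubly bonded to N3, and N3 bears the isopropyl group. The step drawn here, read from left to right, is an uncatalysed transfer of two hydrogens from an alcohol to an imine.

Comparing the two sides, H8 moves from C8 to C6 and H7 moves from O7 to N3. So H8-C6 and H7-N3 form, while H8-C8 and O7-H7 break. C8-O7 rises to a double bond and C6-N3 drops to a single bond.

The forecaster pictured H7 leaving as a proton and H8 as a hydride. It reasoned that the hydride would leave a carbon activated by the hydroxyl oxygen alone. It thought that C6 would be a modest acceptor. The forecaster concluded that the climb above the complex of the two partners would be costly. It expected H7 to travel along a shallow, polar coordinate. It expected the hydride to carry the electronic reorganization between two carbons. The forecaster concluded that O7-H7 would change before H8-C6, and that the path would run in two stages with the proton first and the hydride second. It judged that the weakened carbon-hydrogen bond and the new one would balance, and it concluded that the transition state would be central.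

Now to the calculation. Energies are given in electronic energy at B3LYP-D3(BJ)/def2-SVP in the gas phase, unless something else is named, and a barrier is counted from the complex of the two partners. Bond orders are Wiberg bond orders in the IAO basis.

Where does the transition state lie? The transition state lies at 47% of the stretch of the path in which the bonds change. The blind forecast that the transition state would be central holds: judged by how far the bond changes have come, the transition state is central.

For the bonds to H8 and H7, the calculation finds that at 49% of the stretch of the path in which the bonds change the electronic energy at B3LYP-D3(BJ)/def2-SVP in the gas phase is 31.3 kcal/mol above the complex of the two partners, with H8-C6 at 1.51 Å (bond order 0.36), H7-N3 at 1.11 Å (0.65), H8-C8 at 1.29 Å (0.57), O7-H7 at 1.42 Å (0.24). The climb comes out as a barrier in electronic energy above the complex of the two partners at B3LYP-D3(BJ)/def2-SVP in the gas phase that comes to 31.4 kcal/mol. Beside it stands a barrier in electronic energy above the complex of the two partners at ωB97M-V/def2-TZVP//B3LYP-D3(BJ)/def2-SVP in the gas phase that comes to 38.7 kcal/mol. On the climb itself, the blind forecast of 36.0 kcal/mol for the barrier in electronic energy above the complex of the two partners at B3LYP-D3(BJ)/def2-SVP in the gas phase came out 4.6 kcal/mol too high.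

Do the bonds change together or one after the other? O7-H7 is half changed at 39% of the stretch of the path in which the bonds change, and H8-C6 is half changed at 55% of that stretch. H7-N3 is half changed at 40% of that stretch, and H8-C8 is half changed at 54% of that stretch. The blind forecast that O7-H7 would change before H8-C6 along the path has the numbers leaning in its favour: they put O7-H7 ahead, though not by enough on every measure for a firm call. The forecast that the path would run in two stages does not hold: the path runs in one stage.

Then the bonds H8-C6 and H7-N3 are the ones to look at, along with H8-C8 and O7-H7: at 93% of the stretch of the path in which the bonds change the electronic energy at B3LYP-D3(BJ)/def2-SVP in the gas phase is 11.3 kcal/mol above the complex of the two partners, with H8-C6 at 1.13 Å (bond order 0.86), H7-N3 at 1.02 Å (0.86), H8-C8 at 1.87 Å (0.07), O7-H7 at 1.82 Å (0.05). The point at 93% of that stretch is not the path's end: its energy stands 7.0 kcal/mol above the minimum at the product end of the path. The step as a whole has a reaction energy in electronic energy between the minima at the two ends of the path at B3LYP-D3(BJ)/def2-SVP in the gas phase that comes to 4.3 kcal/mol.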